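Which bonds change in this ring when it gives off dihydrogen, and how high does the calculation put the barrier? Start with the groups around the reacting atoms in the step as drawn: `C[C:4]1=[CH:7][CH2:8][CH:1]=[C:3](c2ccoc2)[CH2:11]1>>C[c:4]1[cH:7][cH:8][cH:1][c:3](-c2ccoc2)[cH:11]1.[H][H]`. As drawn, from left to right, this step is a loss of dihydrogen from a cyclohexa-1,4-diene to an arene. The reactant `C[C:4]1=[CH:7][CH2:8][CH:1]=[C:3](c2ccoc2)[CH2:11]1` is a six-membered carbon ring with double bonds at C7-C4 and C3-C1. C4 carries a methyl group. C3 carries a furan ring, joined through a beta carbon of that ring. The two saturated ring carbons are C8 and C11, and each bears two hydrogens. C8 stands between C7 and C1, which bear one hydrogen each. C11 stands between C3 and C4, the two carbons that carry the groups. One hydrogen leaves each saturated carbon: the C8-H8 bond breaks, the C11-H11 bond breaks, and H8 and H11 join in the new H8-H11 bond of dihydrogen `[H][H]`. In the product `C[c:4]1[cH:7][cH:8][cH:1][c:3](-c2ccoc2)[cH:11]1` the ring is a benzene ring, C8 and C11 each bear one hydrogen, and C8-C7, C8-C1, C4-C11 and C11-C3 gain double-bond character. Gas phase, electronic energies, barriers from the reactant at its lowest located minimum; the geometries come from B3LYP-D3(BJ)/def2-SVP. This step's barrier is 52.3 kcal/mol at M06-2X/def2-TZVP and 51.2 kcal/mol at ωB97M-V/def2-TZVP: it moves by -1.1 kcal/mol. That move has a median of -0.8 kcal/mol in its class (100 steps computed alike) and runs from -1.0 kcal/mol to -0.4 kcal/mol in eight of ten: this step lies under the lower end of that span. For a next step computed alike expect the barrier at ωB97M-V/def2-TZVP within 0.4 kcal/mol of its barrier at M06-2X/def2-TZVP plus the class's median: in the class itself that held for eight of ten or more of the steps. This step's own barriers, 52.3 kcal/mol at M06-2X/def2-TZVP and 51.2 kcal/mol at ωB97M-V/def2-TZVP, differ by 1.1 kcal/mol; with the median added the sum reads 51.5 kcal/mol and misses by 0.3 kcal/mol: within the allowance; the allowance is the greater distance from the median to an end of the span, so a step past the end nearer the median may still lie within it. This step does not belong to the 100 steps counted.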